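`CC[N:2]=[N+:6]=[N-:9].COC(=O)O[CH:1]=[C:8](C)C`

I have to make two bonds, N2-C8 and N9-C1, in this reaction: `CC[N:2]=[N+:6]=[N-:9].COC(=O)O[CH:1]=[C:8](C)C>>CC[N:2]1[N:6]=[N:9][C@H:1](OC(=O)OC)[C:8]1(C)C`. No drawn bond breaks. The step drawn here, read from left to right, is a 1,3-dipolar cycloaddition of an azide to an alkene.

I take the left side one partner at a time. The azide is `CC[N:2]=[N+:6]=[N-:9]`. N2 carries the ethyl group. N6 stands in the middle of the chain with the formal positive charge. N9 stands at the open end of the chain with the formal negative charge. The alkene is `COC(=O)O[CH:1]=[C:8](C)C`. C1 carries one hydrogen and the oxygen of the carbonate group. C8 carries two methyl groups. C1 and C8 share the double bond. So N2 ends up on C8, and N9 ends up on C1.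

The right side is `CC[N:2]1[N:6]=[N:9][C@H:1](OC(=O)OC)[C:8]1(C)C`. Its ring has five atoms: N2, N6, N9, C1 and C8. N6 sits between N2 and N9 in the azide and in the ring alike. N2 keeps the ethyl group, C8 keeps its two methyl groups, and C1 keeps its hydrogen and the carbonate oxygen. Every atom of both partners is still there. The drawn product carries no formal charges. C8-C1 drops to a single bond. N2-N6 drops to a single bond.

That settles the drawing, and I move on to the calculation. I fix the terms for it. The level is B3LYP-D3(BJ)/def2-SVP in the gas phase, the energies are given in electronic energy and a barrier is counted from the complex of the two partners, unless something else is named. Bond orders are Wiberg bond orders in the IAO basis and charges are IAO charges.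

I keep my eye on N2 and C8, and on N9 and C1, along the climb. 27% into the stretch of the path in which the bonds change, the electronic energy at B3LYP-D3(BJ)/def2-SVP in the gas phase stands at 21.4 kcal/mol above the complex of the two partners; N2-C8 is 2.30 Å long (bond order 0.17), N9-C1 is 2.27 Å long (0.21).

Where does the transition state lie? The transition state is reached at 41% of the stretch of the path in which the bonds change.

How high is it? The calculation gives a barrier that comes to 23.2 kcal/mol in electronic energy above the complex of the two partners at B3LYP-D3(BJ)/def2-SVP in the gas phase. Beside it stands a barrier that comes to 27.0 kcal/mol in electronic energy above the complex of the two partners at ωB97M-V/def2-TZVP//B3LYP-D3(BJ)/def2-SVP in the gas phase.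

How far have the two forming bonds come there? At the transition state the two forming bonds stand, on average, at 35% of their change in bond order; under 40% counts as early and over 60% as late, so it is early; the per cent of the stretch measures something else, the place on the way. The path has a single stage.

Over the top, I read N2-C8 and N9-C1 once more. 98% into the stretch of the path in which the bonds change, the electronic energy at B3LYP-D3(BJ)/def2-SVP in the gas phase stands at 10.2 kcal/mol below the complex of the two partners; N2-C8 is 1.63 Å long (bond order 0.86), N9-C1 is 1.52 Å long (0.96). From the point at 98% of that stretch the energy has 9.4 kcal/mol yet to fall to the minimum at the product end of the path. The step closes with a reaction energy that comes to -19.6 kcal/mol in electronic energy between the minima at the two ends of the path at B3LYP-D3(BJ)/def2-SVP in the gas phase.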